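The problem: the reactant `[H]/N=C(/C)OC=O` gives carbon monoxide and acetamide in one step, `[H]/[N:3]=[C:4](/C)[O:8][CH:9]=[O:2]>>[O+:2]#[C-:9].C[C:4]([NH2:3])=[O:8]`. How high is the barrier above the reactant, and what is the reaction energy?

The data set of Grambow, Pattanaik and Green reports no path followed down from this saddle point; it checked that the motion of the imaginary mode fits the bonds that change. The saddle point and the energies at B97-D3/def2-mSVP are the set's: electronic energies in the gas phase, each side as the set optimised it, the molecules of a side together as one complex. Ours, at B3LYP-D3(BJ)/def2-SVP on the set's geometries, are the bond orders (Wiberg, IAO basis), the IAO charges and any energy named at that level.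

Which bonds change? In the reactant, H9 sits on the formyl carbon C9, and C9 is tied through O8 to C4, which carries the imine nitrogen N3. In the products the former H9 is on N3. N3-H9 forms, C9-H9 breaks and O8-C9 breaks.

What shape does the saddle point have? The atoms H9, C9, O8, C4 and N3 close a ring of five.

What would one expect for the height? The forecaster reasoned that the amide form of the product and the release of a very stable small molecule should favour the step. It reasoned that the nitrogen lone pair could accept H9, but that a strong bond to a hydrogen that is not acidic should be costly to break. The forecaster thought that the five-membered arrangement should cost less than a three-centre loss of carbon monoxide from a simple formate ester, while it expected a height above that of typical polar steps.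

For the climb the calculation gives a 44.6 kcal/mol barrier above the reactant. On the barrier: the blind forecast of 43.0 kcal/mol for the barrier was 1.6 kcal/mol too low, which counts as a hit.

How do the two sides compare? The calculation gives a -4.7 kcal/mol reaction energy. For the way back it gives a 49.4 kcal/mol reverse barrier above the products' complex.

Where is the hydrogen at the saddle point? The forecaster expected H9 roughly in the middle between C9 and N3, with N3-H9 somewhat stretched against a normal bond of its kind. The calculation finds N3-H9 measuring 1.44 Å at the transition state and C9-H9 measuring 1.33 Å. On N3-H9: the forecast of 1.38 Å for N3-H9 was 0.06 Å too short, which counts as a hit.

How far has the ester bond opened? The forecaster expected O8-C9 to be considerably elongated but not broken, because it thought that carbon monoxide should be less far along than the hydrogen transfer. The calculation shows O8-C9 measuring 1.37 Å in the reactant. On O8-C9 at the saddle point: the blind forecast of 1.85 Å for O8-C9 at the transition state was 0.11 Å too short, which counts as a hit. In shares of bond order, O8-C9 has made 66% of its change in bond order, and N3-H9 has made 36% of its change in bond order. By this measure, the guess that carbon monoxide would be less far along than the hydrogen transfer did not hold.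

The answer: a barrier of 44.6 kcal/mol above the reactant at B97-D3/def2-mSVP; a reaction energy of -4.7 kcal/mol at B97-D3/def2-mSVP. A second calculation, at the more reliable ωB97M-V/def2-TZVP//B3LYP-D3(BJ)/def2-SVP, gives this step a reaction energy of -15.1 kcal/mol.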